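`[CH:3]#[N+:6][O-:1].C[C:4](C)=[CH2:9]>>C[C:4]1(C)[CH:3]=[N:6][O:1][CH2:9]1`

`FC(F)(F)[C:3]#[N+:6][O-:1].C[C:4](C)=[CH2:9]>>C[C:4]1(C)[C:3](C(F)(F)F)=[N:6][O:1][CH2:9]1`

As drawn, from left to right, either reaction is a 1,3-dipolar cycloaddition of a nitrile oxide to an alkene.

The hydrogen member and the trifluoromethyl member share one alkene, isobutene, in which C4 carries two methyl groups and is double-bonded to the methylene carbon C9. They also share the three-atom unit of the nitrile oxide: C3 is triply bonded to N6, which bears a formal positive charge and is joined to O1, which bears a formal negative charge. In the hydrogen member, C3 carries a hydrogen atom; in the trifluoromethyl member, a trifluoromethyl group stands in its place, attached through its own carbon. That is the one group changed between the two reactions. Two bonds form in each reaction: C3-C4 joins the nitrile oxide carbon to the disubstituted alkene carbon, and O1-C9 joins the oxygen to the methylene carbon. No pair of bonded atoms comes apart, but C4-C9 drops to a single bond and the triple bond C3-N6 becomes a double bond. The changed group therefore sits directly on a reacting atom, C3, one end of the new C3-C4 bond. Each product is a neutral five-membered ring, an isoxazoline, built from C3, C4, C9, O1 and N6, with both methyl groups on C4 and the changed group still on C3.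

No lower barrier is named where the two lie within 1.0 kcal/mol; electronic energy and the gas phase apply to every barrier here; the two barriers have the same kind of zero: the separated molecules; the energies at both levels rest on the geometries optimised at B3LYP-D3(BJ)/def2-SVP.

For the hydrogen member the barrier at B3LYP-D3(BJ)/def2-SVP is 14.1 kcal/mol, for the trifluoromethyl member it is 9.5 kcal/mol; between the two lies a gap of 4.6 kcal/mol, the trifluoromethyl member being the lower.

At B3LYP-D3(BJ)/def2-TZVP the calculation gives 16.1 kcal/mol for the hydrogen member and 12.8 kcal/mol for the trifluoromethyl member; the trifluoromethyl member's is the lower by 3.3 kcal/mol.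

The change from B3LYP-D3(BJ)/def2-SVP to B3LYP-D3(BJ)/def2-TZVP moves the hydrogen member's barrier by +2.0 kcal/mol and the trifluoromethyl member's by +3.3 kcal/mol; the gap, the trifluoromethyl member's barrier less the hydrogen member's, goes from -4.6 kcal/mol to -3.3 kcal/mol: a move of 1.3 kcal/mol.

Across 781 counted pairs of 884 reactions in this class, barriers move by 2.8 kcal/mol in the median, gaps by 0.3 kcal/mol, each taken without its sign; in eight of ten pairs the gap moves by 0.7 kcal/mol at most; counted over the 445 pairs whose gap is called at B3LYP-D3(BJ)/def2-SVP: the same order at B3LYP-D3(BJ)/def2-TZVP in 378, the other order in none, too close to call in 67; this pair is among those counted.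

If a further pair of this class is in question, the gap at B3LYP-D3(BJ)/def2-SVP stands for the gap at B3LYP-D3(BJ)/def2-TZVP, give or take 0.7 kcal/mol in eight cases of ten; a single barrier is another matter: its median move, 2.8 kcal/mol, is at least twice the gap's, 0.3 kcal/mol; how true either level is lies outside these numbers.

This pair's own move of the gap, 1.3 kcal/mol, lies beyond the 0.7 kcal/mol that covers eight cases of ten; and the order stands: the lower barrier is the trifluoromethyl member's at B3LYP-D3(BJ)/def2-SVP and at B3LYP-D3(BJ)/def2-TZVP.

How often such an estimate holds was counted on some computed cases of the class; for further cases it may hold less often.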